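Let us start from what is drawn on the board. The reactant is `C[Se@@:7](=[O:9])[CH2:1][CH2:5]CCl`. Se7 carries a methyl group, the doubly bonded oxygen O9 and the methylene carbon C1. C1 is joined to C5, and C5 bears the hydrogen H5 as well as a chloromethyl group. O9 and H5 thus belong to the same molecule, linked through Se7, C1 and C5.

Now the products: `C[Se:7][OH:9]` and `ClC[CH:5]=[CH2:1]`. Reading across the arrow, H5-O9 forms, H5-C5 breaks and C1-Se7 breaks. C5-C1 rises to a double bond, and Se7-O9 drops to a single bond. The selenium fragment leaves with the hydrogen on its oxygen, and the carbon chain is left as an alkene that keeps its chloromethyl group on C5.

We located the saddle point for this step, and the minima on both sides of it, at B3LYP-D3(BJ)/def2-SVP in the gas phase. On those same structures we then took single points at two other levels. That leaves us with questions for the board. How high is the barrier of this step? How much does the number depend on the level at which we quote it? And what does the reaction energy do from one level to the other?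

Here is our convention: energies are given in electronic energy at B3LYP-D3(BJ)/def2-SVP in the gas phase, unless something else is named, and a barrier is counted from the reactant at its lowest located minimum.

We take the shifts ahead of the barriers. For the level that keeps the same functional name, set against B3LYP-D3(BJ)/def2-SVP, B3LYP/6-31G(d)//B3LYP-D3(BJ)/def2-SVP moves the barrier, counted from the reactant at its lowest located minimum, by 0.7 kcal/mol, which counts as about the same, both in electronic energy in the gas phase (this shift includes the effect of dropping the dispersion correction). For the other level, set against B3LYP-D3(BJ)/def2-SVP, PBE0-D3(BJ)/def2-SVP//B3LYP-D3(BJ)/def2-SVP raises the barrier, counted from the reactant at its lowest located minimum, by 1.1 kcal/mol, both in electronic energy in the gas phase.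

Then the barriers themselves, in that order of levels: the barrier in electronic energy above the reactant at its lowest located minimum in the gas phase, always with the saddle point and the minima on both sides as optimised at B3LYP-D3(BJ)/def2-SVP, comes to 19.1 kcal/mol at B3LYP-D3(BJ)/def2-SVP, 19.8 kcal/mol at B3LYP/6-31G(d) and 20.3 kcal/mol at PBE0-D3(BJ)/def2-SVP.

The reaction energies get their own corner of the board. At the geometry's own level the calculation gives a reaction energy in electronic energy between the separate, relaxed molecules of the two sides at B3LYP-D3(BJ)/def2-SVP in the gas phase that comes to 5.1 kcal/mol. The first single point yields a reaction energy in electronic energy between the separate, relaxed molecules of the two sides at B3LYP/6-31G(d)//B3LYP-D3(BJ)/def2-SVP in the gas phase that comes to 0.3 kcal/mol. From the second single point we have a reaction energy in electronic energy between the separate, relaxed molecules of the two sides at PBE0-D3(BJ)/def2-SVP//B3LYP-D3(BJ)/def2-SVP in the gas phase that comes to 8.9 kcal/mol.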